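`C[C@:7]1(c2ccc(Br)cc2)[CH:3]=[CH:5][CH2:9]1`

Which bonds have to be made and broken among C7, C3, C5 and C9 in `C[C@:7]1(c2ccc(Br)cc2)[CH:3]=[CH:5][CH2:9]1>>C/[C:7](c1ccc(Br)cc1)=[CH:3]/[CH:5]=[CH2:9]`? The step drawn here, read from left to right, is an electrocyclic ring opening of a cyclobutene.

The reactant is a neutral hydrocarbon ring bearing an aryl substituent, and its cyclobutene ring holds four carbon atoms: C7, C3, C5 and C9, bonded in that sequence around the ring. The ring's double bond joins C3 and C5, and each of these two atoms bears one hydrogen. C9 is a methylene carbon with two hydrogens, bonded to C5 and to C7. C7 is the quaternary carbon of the ring. Beyond its two ring bonds it bears a methyl group and a para-bromophenyl group, and it is a stereocentre, drawn with one configuration. The bromine stands on the aromatic ring, para to the carbon attached to C7, and lies outside the reacting atoms. The methyl group and the aromatic ring keep all their bonds through the step.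

One bond is lost outright: C7-C9 breaks, and the ring opens. C7-C3 rises to a double bond, C5-C9 rises to a double bond, and C3-C5 drops to a single bond. The new molecule is an open-chain conjugated diene. C7 now bears the methyl and para-bromophenyl groups on a double bond, and its stereocentre is gone. As drawn, the methyl group stands trans to C5 across C7-C3, and C9 is a terminal methylene group.

Barriers from the reactant at its lowest located minimum, in electronic energy, in the gas phase, on geometries optimised at B3LYP-D3(BJ)/def2-SVP. Between B3LYP-D3(BJ)/def2-SVP and B3LYP-D3(BJ)/def2-TZVP this step's barrier moves by -1.7 kcal/mol: from 33.0 kcal/mol to 31.3 kcal/mol. The 208 steps of its class computed alike show -2.1 kcal/mol in the median for that change, eight of ten between -2.4 kcal/mol and -1.6 kcal/mol: this step lies inside that span. Add the class's median to a barrier at B3LYP-D3(BJ)/def2-SVP: in eight of ten or more of these steps the sum lay within 0.5 kcal/mol of the barrier at B3LYP-D3(BJ)/def2-TZVP; on a next step of the class allow for as much. On this step itself 33.0 kcal/mol with the median added gives 30.9 kcal/mol, 0.4 kcal/mol from the 31.3 kcal/mol at B3LYP-D3(BJ)/def2-TZVP: within that allowance; with nothing added the two barriers lie 1.7 kcal/mol apart; this step is itself among the 208 steps counted.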